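`C[C:4]([CH3:3])=[C:6](C)[CH-:9][N+:10]#[C:5]c1ccccc1`

H3-C5 has to be made and H3-C3 has to be broken in `C[C:4]([CH3:3])=[C:6](C)[CH-:9][N+:10]#[C:5]c1ccccc1>>C[C:4](=[CH2:3])/[C:6](C)=[CH:9]\[N:10]=[CH:5]\c1ccccc1`. As drawn, from left to right, this step is a [1,6] shift of hydrogen from a methyl group, cis to the dipole on the far carbon of the vinyl group, to the nitrile carbon of a C-vinyl nitrile ylide, giving a 2-azatriene.

Start with the left-hand structure. C4 carries two methyl groups, and C3 is the carbon of one of them, so H3 sits on a methyl group at the outset. C4 is double-bonded to C6. C6 carries a methyl group of its own and is joined by a single bond to C9, a carbon with one hydrogen and the formal negative charge. C9 is bonded to N10, which holds the formal positive charge. N10 is triply bonded to C5, and C5 carries the phenyl ring and no hydrogen.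

Now the right-hand structure. Neither formal charge remains there. C5 holds the former H3 beside the phenyl ring, and C3 has become a methylene end. C4 keeps its other methyl group, and C6 keeps its own. Reading the two drawings against each other, C3-C4 rises to a double bond, C4-C6 drops to a single bond, C6-C9 rises to a double bond and C5-N10 drops from a triple to a double bond. The carbon and nitrogen skeleton stays connected as it was, and H3 is the one atom that changes its partner. The chain from C3 to C5 runs through C4, C6, C9 and N10, so H3 has to pass from one end to the other of a chain of six atoms.

The drawings leave the energies open. Here the level is B3LYP-D3(BJ)/def2-SVP in the gas phase, energies are told in electronic energy and a barrier is measured from the minimum at the reactant end of the path, save where something else is named. Bond orders are Wiberg bond orders in the IAO basis.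

H3 is the atom to watch, and H3-C5 and H3-C3 are the bonds to read. How long are H3-C5 and H3-C3 on the climb from the reactant end? 23% into the stretch of the path in which the bonds change, the electronic energy at B3LYP-D3(BJ)/def2-SVP in the gas phase stands at 5.6 kcal/mol above the minimum at the reactant end of the path; H3-C5 is 1.92 Å long (bond order 0.09), H3-C3 is 1.13 Å long (0.85).

Where does the transition state lie? The transition state comes at 58% of the stretch of the path in which the bonds change. The atoms to look at there are again H3, C5 and C3. 58% into the stretch of the path in which the bonds change, the electronic energy at B3LYP-D3(BJ)/def2-SVP in the gas phase stands at 9.1 kcal/mol above the minimum at the reactant end of the path; H3-C5 is 1.46 Å long (bond order 0.36), H3-C3 is 1.28 Å long (0.57). At 58% of that stretch the path is not yet at its end: the energy there lies 31.0 kcal/mol above the minimum at the product end of the path. The step has a reaction energy of -21.9 kcal/mol at B3LYP-D3(BJ)/def2-SVP in the gas phase, in electronic energy, between the minima at the two ends of the path.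

How high is the barrier to this step? The calculation gives a barrier of 9.1 kcal/mol at B3LYP-D3(BJ)/def2-SVP in the gas phase, in electronic energy, above the minimum at the reactant end of the path. Beside it stands a barrier of 13.2 kcal/mol at ωB97M-V/def2-TZVP//B3LYP-D3(BJ)/def2-SVP in the gas phase, in electronic energy, above the minimum at the reactant end of the path.

Does the transition state count as early or late? Early or late is judged here by the bond orders: on average the two forming and breaking bonds have come 39% of their way at the transition state (early under 40%, late over 60%), which makes it early; the place on the way, in per cent of the stretch, is a second measure. The path has a single stage.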